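Two bonds have to be made and one has to be broken in the reaction `CO[B:5](OC)[CH2:2][C:6]#[C:1]C.C[CH:4]=[O:3]>>CO[B:5](OC)[O:3][C@H:4](C)[C:1](C)=[C:6]=[CH2:2]`. As drawn, from left to right, this step is a propargylboration of an aldehyde, in which the far end of the triple bond takes the carbonyl carbon over a ring of six. C1-C4 forms between the far alkyne carbon and the carbonyl carbon, B5-O3 forms between boron and the carbonyl oxygen, and C2-B5 breaks. The left side holds two separate molecules. One is a dimethyl boronic ester of an internal alkyne, in which the methylene carbon C2 links boron B5 to the triple bond C1-C6. The other is acetaldehyde, whose carbonyl group joins C4 to O3 by a double bond. The right side holds one molecule, a borate ester whose oxygen O3 links boron B5 to C4, a stereocentre drawn as a single enantiomer. O3-C4 drops to a single bond. C1-C6, a triple bond on the left, is a double bond on the right, and C6-C2 rises to a double bond. C6 is the middle carbon of an allene, with a methylene end at C2. At the reacting atoms, C1 carries a methyl group, C4 a methyl group and a hydrogen, and B5 two methoxy groups. In this class two molecules become one; the two reaction energies told here are taken between the separate, relaxed molecules of the two sides, as the product side's energy less the reactant side's; a single level serves throughout, B3LYP-D3(BJ)/def2-SVP in the gas phase, for geometries and harmonic frequencies too; free energies are for ideal gases at 298.15 K, each species at 1 atm. The electronic reaction energy of this step, -44.5 kcal/mol, becomes -28.1 kcal/mol in free energy: the correction amounts to +16.4 kcal/mol. Two molecules end as one, so free motion has turned into vibration: the entropy term alone comes to +13.8 kcal/mol; the rest of the correction, +2.6 kcal/mol, is zero-point energy and thermal enthalpy. Class aside, over 22,021 computed steps in which two molecules become one, none larger than 28 non-hydrogen atoms, the median correction is +18.1 kcal/mol, four in five from +16.1 kcal/mol to +19.7 kcal/mol; so a step of no known class is estimated by its electronic reaction energy plus 18.1 kcal/mol, with 2.0 kcal/mol as the margin. That margin comes from the classes counted, most of them cycloadditions, and does not hold for every class: many steps that join two molecules add only about 15 kcal/mol. Set apart as this class, 34 counted steps show a median correction of +15.9 kcal/mol, with +14.8 kcal/mol to +16.7 kcal/mol for four in five; this step lies inside that range. For a further step of the class: add 15.9 kcal/mol to its electronic reaction energy to obtain the one in free energy; margin 1.1 kcal/mol, that range's farthest reach from its median; neither margin says how accurate a reaction energy is at this level: each measures the spread of the correction. For this step the coarser estimate is -26.4 kcal/mol, the computed value -28.1 kcal/mol: 1.7 kcal/mol away, inside the coarser rule's margin of 2.0 kcal/mol. By the class's rule the estimate is -44.5 kcal/mol plus 15.9 kcal/mol, or -28.6 kcal/mol: a gap of 0.5 kcal/mol to the computed -28.1 kcal/mol, inside that rule's margin of 1.1 kcal/mol; here the class's rule comes nearer.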